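`C/[N+:2]([CH2-:7])=[CH:1]\[C:4](C)=O.C/[CH:3]=[CH:6]\CC#N`

Student: What happens to the barrier of this cycloaddition when the group on C6 is trifluoromethyl and not cyanomethyl?

Tutor: Let us begin with what the structures show as drawn. The cyanomethyl member is `C/[N+:2]([CH2-:7])=[CH:1]\[C:4](C)=O.C/[CH:3]=[CH:6]\CC#N>>C[N:2]1[CH2:7][C@H:3](C)[C@H:6](CC#N)[C@@H:1]1[C:4](C)=O`. The dipole `[CH2-:7]/[N+:2](C)=[CH:1]/[C:4](C)=O` carries an acetyl group on C1 and a methyl group on N2, and C7 is a plain methylene end. The alkene `C/[CH:3]=[CH:6]\CC#N` has a methyl group on C3 and the cyanomethyl group on C6. The trifluoromethyl member is `CC(=O)/[CH:1]=[N+:2](\C)[CH2-:7].C/[CH:3]=[CH:6]\C(F)(F)F>>CC(=O)[C@H:1]1[N:2](C)[CH2:7][C@@H:3](C)[C@H:6]1C(F)(F)F`. It uses the same dipole, and its alkene `C/[CH:3]=[CH:6]\C(F)(F)F` differs only in the group on C6.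

In both members two bonds form, C1-C6 and C7-C3. Both products are five-membered rings holding one nitrogen. So the change sits on an atom that gains a bond. In the cyanomethyl member a methylene stands between C6 and the cyano group. In the trifluoromethyl member the three fluorines sit on a carbon bonded directly to C6.

Now think about what someone would predict from those drawings alone. The forecaster pictured the dipole as the electron-rich partner and the alkene as the electron-poor one. The forecaster reasoned that the barrier would depend mostly on how low the empty orbital of the alkene would sit. A methylene should insulate the cyano group from C6, and the forecaster expected that alkene to be poorly activated. A trifluoromethyl group directly on C6 should lower the empty orbital noticeably. The forecaster judged that this electronic gain would outweigh the penalty of the group's size. The forecaster concluded that the trifluoromethyl member would have the lower barrier, and it guessed how wide the gap would be.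

Unless the sentence names something else, read every energy as electronic energy at ωB97M-V/def2-TZVP on geometries from B3LYP-D3(BJ)/def2-SVP in the gas phase and every barrier as measured from the separated molecules. Each member's transition state is the endo one; the exo paths are not compared here. On the order of the two members, the blind forecast that the trifluoromethyl member would have the lower barrier holds: the barrier in electronic energy above the separated molecules at ωB97M-V/def2-TZVP//B3LYP-D3(BJ)/def2-SVP in the gas phase for the cyanomethyl member, 4.0 kcal/mol, is higher than that for the trifluoromethyl member, 2.2 kcal/mol. The blind forecast of 3.0 kcal/mol for the gap by which the trifluoromethyl member would lie below the other, both barriers taken in electronic energy above the separated molecules at ωB97M-V/def2-TZVP//B3LYP-D3(BJ)/def2-SVP in the gas phase, came out 1.2 kcal/mol too large, which counts as a hit. In the calculation, the barrier in electronic energy above the separated molecules at ωB97M-V/def2-TZVP//B3LYP-D3(BJ)/def2-SVP in the gas phase of the cyanomethyl member lies 1.8 kcal/mol above that of the trifluoromethyl member.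

Now look at the transition state of each member. By bond order is meant the Wiberg bond order in the IAO basis, by charge the IAO charge, at B3LYP-D3(BJ)/def2-SVP. The transition state is early in both members.

The changed group stands on C6. The bond to ask about next is C1-C6, the new bond at that atom. Across the pair, the two members are about the same in the C1-C6 distance, the charge on C1 and the charge on C3, all at the transition state. Inside the cyanomethyl member, C1-C6 at the transition state of the cyanomethyl member, 2.53 Å, is longer than C7-C3, 2.21 Å. Inside the trifluoromethyl member, C7-C3 at the transition state of the trifluoromethyl member, 2.25 Å, is shorter than C1-C6, 2.55 Å.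

Then comes C7-C3, at the other end of the alkene, and here the two members can be set side by side: C7-C3 at the transition state of the cyanomethyl member, 2.21 Å, is shorter than that bond at the transition state of the trifluoromethyl member, 2.25 Å.

Go back to C6, the atom with the changed group, and compare the charges: the charge on C6 at the transition state of the cyanomethyl member, -0.16 e, is more positive than that at the transition state of the trifluoromethyl member, -0.25 e. For the methylene end of the dipole, the calculation has C7 with a charge of -0.19 e at the transition state of the cyanomethyl member and C7 with a charge of -0.21 e at the transition state of the trifluoromethyl member.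

The step ends in the closed ring, and there the reaction energy in electronic energy between the separate, relaxed molecules of the two sides at ωB97M-V/def2-TZVP//B3LYP-D3(BJ)/def2-SVP in the gas phase for the cyanomethyl member, -60.9 kcal/mol, is lower than that for the trifluoromethyl member, -59.6 kcal/mol.

Last comes the level used for the geometries, where the barrier in electronic energy above the separated molecules at B3LYP-D3(BJ)/def2-SVP in the gas phase for the trifluoromethyl member, -3.1 kcal/mol, is lower than that for the cyanomethyl member, -0.1 kcal/mol.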